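`C[Si](C)(C)C[N+:2]([BH3-:3])=[CH2:9]`

Notes for later, read off the drawing: N2 carries a trimethylsilylmethyl group, with a methylene linking N2 to the silicon and three methyl groups on the silicon. N2 is also bonded to B3 and doubly bonded to the methylene carbon C9. B3 holds three hydrogens, H3 among them. The reaction: `C[Si](C)(C)C[N+:2]([BH3-:3])=[CH2:9]>>C[Si](C)(C)C[N:2]([BH2:3])[CH3:9]`. As drawn, from left to right, this step is a hydride shift from boron to carbon in the Lewis adduct of a borane and an imine. The step starts from the Lewis adduct of the borane and the imine, and the B-N bond stays; the saddle point and the path are computed here for that adduct alone, in the gas phase. In the adduct, N2 has the positive formal charge and B3 the negative one. H3 leaves B3 and passes to C9: B3-H3 breaks, H3-C9 forms, and C9-N2 drops to a single bond. C9 starts with two hydrogens and ends as a methyl group on N2. B3 ends with two hydrogens, and the product has no formal charge on either atom. As its zero a barrier has the reactant at its lowest located minimum; no structure was relaxed in a solvent model: each such model acts on the gas-phase geometries as they are; barriers are told in electronic energy, at B3LYP-D3(BJ)/def2-SVP. This step's barrier is 31.7 kcal/mol in the gas phase and 34.0 kcal/mol in a conductor-like polarizable continuum model of acetonitrile, and the shift is +2.3 kcal/mol. Among the steps counted for the class, 108 in all, the median shift of the barrier is +2.7 kcal/mol; eight of ten lie between +1.9 kcal/mol and +3.3 kcal/mol; this step is one of the counted; it lies within that span. Should a further step of the class come up, the barrier in the conductor-like model of acetonitrile is estimated as the one in the gas phase plus 2.7 kcal/mol; the margin that goes with the estimate is 0.8 kcal/mol, the farthest that the span runs from its median; no error of a continuum model is in that margin, only the spread of the shift. For the step at hand, 31.7 kcal/mol plus 2.7 kcal/mol gives 34.4 kcal/mol, beside 34.0 kcal/mol computed in the conductor-like model of acetonitrile, a distance of 0.4 kcal/mol, inside the margin; had nothing been added, 2.3 kcal/mol would lie between the two.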